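`C[C:6](=O)[CH:8](O)[NH:9][CH:1]=[O:7]`

A: Look at the groups around the reacting atoms. C6 is a carbonyl carbon that carries a methyl group. C8 carries a hydroxyl group and is bonded to both C6 and N9. N9 links C8 to C1, the carbon of a formyl group whose hydrogen is H1 and whose oxygen is O7.

B: Write the step out as drawn.

A: Here it is: `C[C:6](=O)[CH:8](O)[NH:9][CH:1]=[O:7]>>[O+:7]#[C-:1].[H]/[N:9]=[CH:8]\O.C[CH:6]=O`

B: Which bonds have to change?

A: C6-H1 forms. C1-H1, C8-C6 and N9-C1 break. C8-N9 rises to a double bond, and C1-O7 rises to a triple bond. C1 and O7 leave as `[C-:1]#[O+:7]`, C8 and N9 end up in `[H]/N=C\O`, and C6 with H1 ends up in `CC=O`.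

B: Where was the geometry found?

A: The saddle point and the minima on both sides were optimised at B3LYP-D3(BJ)/def2-SVP, in gas phase. At the saddle point, five of the six named atoms form a ring, and a bond that changes lies outside it.

B: How high does this saddle point stand above the reactant, and how far does that number differ from level to level? And what of the energy between the two ends of the path?

A: A convention for all of this: energies are given in electronic energy at B3LYP-D3(BJ)/def2-SVP in the gas phase, unless something else is named, and a barrier is counted from the minimum at the reactant end of the path.

B: What is the first shift?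

A: In electronic energy in the gas phase, the change from B3LYP-D3(BJ)/def2-SVP to B3LYP/def2-SVP//B3LYP-D3(BJ)/def2-SVP moves the barrier, counted from the minimum at the reactant end of the path, by 0.5 kcal/mol, which counts as about the same.

B: The second?

A: In electronic energy in the gas phase, the change from B3LYP-D3(BJ)/def2-SVP to M06-2X/def2-TZVP//B3LYP-D3(BJ)/def2-SVP raises the barrier, counted from the minimum at the reactant end of the path, by 6.7 kcal/mol.

B: And the third?

A: In electronic energy in the gas phase, the change from B3LYP-D3(BJ)/def2-SVP to ωB97M-V/def2-TZVP//B3LYP-D3(BJ)/def2-SVP raises the barrier, counted from the minimum at the reactant end of the path, by 6.6 kcal/mol.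

B: What are the barriers themselves, level by level?

A: With the saddle point and the minima on both sides kept as optimised at B3LYP-D3(BJ)/def2-SVP, the barrier in electronic energy above the minimum at the reactant end of the path in the gas phase comes to 80.0 kcal/mol at B3LYP-D3(BJ)/def2-SVP, 80.5 kcal/mol at B3LYP/def2-SVP, 86.8 kcal/mol at M06-2X/def2-TZVP and 86.6 kcal/mol at ωB97M-V/def2-TZVP.

B: And the reaction energies, in the same order of levels?

A: The step shows a reaction energy in electronic energy between the minima at the two ends of the path at B3LYP-D3(BJ)/def2-SVP in the gas phase that comes to 27.6 kcal/mol. Next comes a reaction energy in electronic energy between the minima at the two ends of the path at B3LYP/def2-SVP//B3LYP-D3(BJ)/def2-SVP in the gas phase that comes to 25.5 kcal/mol. After that stands a reaction energy in electronic energy between the minima at the two ends of the path at M06-2X/def2-TZVP//B3LYP-D3(BJ)/def2-SVP in the gas phase that comes to 23.1 kcal/mol. The list closes with a reaction energy in electronic energy between the minima at the two ends of the path at ωB97M-V/def2-TZVP//B3LYP-D3(BJ)/def2-SVP in the gas phase that comes to 21.1 kcal/mol.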